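The bonds that have to be made and broken are read off the labelled reaction `O=[N+]([O-])c1cc[c:4](-[c:5]2[n:8][o:9][c:1](=O)[o:6]2)s1>>O=[C:1]=[O:9].O=[N+]([O-])c1cc[c:4]([N:8]=[C:5]=[O:6])s1`. The step drawn here, read from left to right, is a loss of carbon dioxide from a dioxazolone to an isocyanate (the Lossen type). The reactant `O=[c:1]1[o:9][n:8][c:5](-[c:4]2ccc([N+](=O)[O-])s2)[o:6]1` holds two rings joined by the single bond C4-C5. One is a five-membered thiophene ring, in which C4 is bonded to the sulfur and carries no hydrogen, and the carbon on the far side of the sulfur bears the nitro group. The other is the five-membered dioxazolone ring, which runs from C5 through N8, O9, C1 and O6 back to C5. In this ring C5 is doubly bonded to N8 and singly bonded to O6, N8 is singly bonded to O9, and C1 is a carbonyl carbon set between O9 and O6, with its carbonyl oxygen outside the ring. Three bonds break: C4-C5, which ties the two rings to each other, and N8-O9 and C1-O6 inside the dioxazolone ring. One bond forms: C4-N8, so the thiophene carbon C4 exchanges C5 for N8 as its substituent atom. C5-O6 rises to a double bond, and O9-C1 rises to a double bond. Breaking N8-O9 and C1-O6 opens the ring at two places, so its atoms divide into two fragments. New on the right are carbon dioxide `O=[C:1]=[O:9]`, in which C1 bears O9 and the carbonyl oxygen by double bonds, and the isocyanate `[O:6]=[C:5]=[N:8][c:4]1ccc([N+](=O)[O-])s1`, in which C4 bears N8 and C5 is doubly bonded to both N8 and O6. The thiophene ring and its nitro group stand unchanged on both sides of the arrow. Counted from the reactant at its lowest located minimum; in this class one molecule passes through the saddle point; all at B3LYP-D3(BJ)/def2-SVP in the gas phase, the geometries and harmonic frequencies too. Vibrations keep half a quantum each even at absolute zero: the zero-point energy; its change on the way to the saddle point goes into the barrier. The barrier goes from 41.5 kcal/mol in electronic energy to 38.4 kcal/mol with zero-point energy: by -3.1 kcal/mol. 233 reactions counted for the class: a median correction of -3.2 kcal/mol, four in five between -3.3 kcal/mol and -3.0 kcal/mol. Among these reactions a correction of -3.2 kcal/mol brought the electronic barrier to the one with zero-point energy, within a margin of 0.2 kcal/mol, in at least four cases in five. Here: 41.5 kcal/mol less 3.2 kcal/mol leaves 38.3 kcal/mol, against 38.4 kcal/mol computed: 0.1 kcal/mol apart, inside the margin.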